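Here is the step as drawn: `C[Si](C)(C)C[C:3]1([C:7](=[O:4])[N-:6][Cl:5])CCC1>>C[Si](C)(C)C[C:3]1([N:6]=[C:7]=[O:4])CCC1.[Cl-:5]`. On the left, C3 is a ring carbon carrying two groups outside the ring: a methylene group with a trimethylsilyl group on it, and the carbonyl carbon C7. The ring has four carbons. C7 holds the oxygen O4 and the negatively charged nitrogen N6, and N6 holds the chlorine Cl5. Comparing the two sides, C3-N6 forms, C3-C7 breaks and N6-Cl5 breaks. C7-N6 rises to a double bond. The silyl group and the ring carbons away from C3 appear unchanged on the right.

As drawn, from left to right, this step is a Hofmann rearrangement of an N-haloamide anion to an isocyanate and a halide ion.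

How high is the barrier to this move? And what happens to that figure when the kind of energy or the starting point of the count is changed? A synthetic chemist tends to quote one barrier, so it pays to see which one is being quoted.

Unless something else is named, an energy here is an electronic energy at ωB97M-V/def2-TZVP on geometries from B3LYP-D3(BJ)/ma-def2-SVP (with p functions on hydrogen) in a conductor-like polarizable continuum model of water and a barrier is counted from the reactant at its lowest located minimum; the geometries were optimised in that medium too. Starting from the bare electronic energy, the step faces a barrier of 20.8 kcal/mol at ωB97M-V/def2-TZVP//B3LYP-D3(BJ)/ma-def2-SVP (with p functions on hydrogen) in a conductor-like polarizable continuum model of water, in electronic energy, above the reactant at its lowest located minimum. Zero-point energy comes next, and with it the climb stands at a barrier of 19.5 kcal/mol at ωB97M-V/def2-TZVP//B3LYP-D3(BJ)/ma-def2-SVP (with p functions on hydrogen) in a conductor-like polarizable continuum model of water, in electronic energy with zero-point energy, above the reactant at its lowest located minimum.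

The enthalpy of activation is the difference in enthalpy between the saddle point and the reactant, the heat content that separates the two. For this step the calculation arrives at a barrier of 19.7 kcal/mol at ωB97M-V/def2-TZVP//B3LYP-D3(BJ)/ma-def2-SVP (with p functions on hydrogen) in a conductor-like polarizable continuum model of water, in enthalpy, above the reactant at its lowest located minimum. Free energy in the plain harmonic treatment gives a barrier of 19.2 kcal/mol at ωB97M-V/def2-TZVP//B3LYP-D3(BJ)/ma-def2-SVP (with p functions on hydrogen) in a conductor-like polarizable continuum model of water, in free energy (harmonic, 1 atm), above the reactant at its lowest located minimum. Handling the low modes after Grimme gives a barrier of 19.2 kcal/mol at ωB97M-V/def2-TZVP//B3LYP-D3(BJ)/ma-def2-SVP (with p functions on hydrogen) in a conductor-like polarizable continuum model of water, in free energy (low modes after Grimme, 1 atm), above the reactant at its lowest located minimum. The standard state is the last setting to change, and the harmonic treatment then comes to a barrier of 19.2 kcal/mol at ωB97M-V/def2-TZVP//B3LYP-D3(BJ)/ma-def2-SVP (with p functions on hydrogen) in a conductor-like polarizable continuum model of water, in free energy (harmonic, 1 M), above the reactant at its lowest located minimum. With the Grimme treatment of the low modes, the same change gives a barrier of 19.2 kcal/mol at ωB97M-V/def2-TZVP//B3LYP-D3(BJ)/ma-def2-SVP (with p functions on hydrogen) in a conductor-like polarizable continuum model of water, in free energy (low modes after Grimme, 1 M), above the reactant at its lowest located minimum.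

From where does the count begin? The left side of the step is one molecule. The path through the saddle point does begin at a minimum of its own, and that is a second starting point. Counting from it, the step faces a barrier of 18.9 kcal/mol at ωB97M-V/def2-TZVP//B3LYP-D3(BJ)/ma-def2-SVP (with p functions on hydrogen) in a conductor-like polarizable continuum model of water, in electronic energy, above the minimum at the reactant end of the path.

Where does the step lead? It ends at the isocyanate `C[Si](C)(C)CC1(N=C=O)CCC1` and the chloride ion `[Cl-]`. The step has a reaction energy of -50.0 kcal/mol at B3LYP-D3(BJ)/ma-def2-SVP (with p functions on hydrogen) in a conductor-like polarizable continuum model of water, in electronic energy, between the minima at the two ends of the path. It has a reaction energy of -43.1 kcal/mol at ωB97M-V/def2-TZVP//B3LYP-D3(BJ)/ma-def2-SVP (with p functions on hydrogen) in a conductor-like polarizable continuum model of water, in electronic energy, between the minima at the two ends of the path.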